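Exam question: what barrier does the step `N[C:8](N)=[NH:6].[H]/N=N/[C:1](=[C:3]=O)[NH2:7]>>[H]/N=N/[C:1]([C:3](=O)[C:8](N)(N)[NH2:6])=[N:7]\[H]` have in two kinds of calculation on one set of geometries, where does it stand among the steps of its class, and what is to be allowed for on a next step of that class?

C8-C3 and N6-H7 have to be made, and N7-H7 has to be broken. In this step a carbon-carbon bond forms, a hydrogen-nitrogen bond forms, a hydrogen-nitrogen bond breaks, a carbon-nitrogen single bond becomes a double bond, a carbon-carbon double bond becomes a single bond and a carbon-nitrogen double bond becomes a single bond; the steps of its class, steps that start from two molecules, taken from a public data set and computed anew, all share this pattern of bonds between the same elements. The sorting looks at the changing bonds and at which of them share an atom, at nothing beyond in the molecules; the members hold up to 10 non-hydrogen atoms.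

One molecule, `N[C:8](N)=[NH:6]`, is guanidine: C8 carries two amino groups and a double bond to N6, and N6 bears one hydrogen. The other molecule, `[H]/N=N/[C:1](=[C:3]=O)[NH2:7]`, is a ketene: C3 stands between C1 and the oxygen, with a double bond to each. C1 carries the amino nitrogen N7, which bears H7 and one further hydrogen, and a trans diazene chain of two nitrogens that ends in a hydrogen. The new bond C8-C3 joins the guanidine carbon to the central ketene carbon. H7 passes from nitrogen to nitrogen in the same step: N7-H7 breaks and N6-H7 forms. C3-C1 drops to a single bond, C1-N7 rises to a double bond, and C8-N6 drops to a single bond. At the saddle point the reacting atoms C8, C3, C1, N7, H7 and N6 make up a ring of six atoms. In the product `[H]/[N:7]=[C:1](\N=N\[H])[C:3](=O)[C:8](N)(N)[NH2:6]`, C3 is a ketone carbon bonded to C1 and C8, C8 bears three amino groups, one of them N6 with the former H7 on it, and C1 is an imine carbon whose nitrogen N7 now bears one hydrogen.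

Barriers from the separated molecules, in electronic energy, in the gas phase, on geometries optimised at B3LYP-D3(BJ)/def2-SVP. 18.5 kcal/mol at B3LYP-D3(BJ)/def2-SVP, 30.0 kcal/mol at ωB97M-V/def2-TZVP: this step's barrier moves by +11.5 kcal/mol between the two. Among the 34 steps of its class computed alike the median move is +8.2 kcal/mol; between +6.6 kcal/mol and +9.2 kcal/mol lie eight of ten: this step lies over the upper end of that span. What carries over to a next step computed alike is the barrier at B3LYP-D3(BJ)/def2-SVP plus the class's median, with an allowance of 1.6 kcal/mol, as an estimate of the barrier at ωB97M-V/def2-TZVP: it held in eight of ten or more of these steps. If nothing is added, this step's barrier at B3LYP-D3(BJ)/def2-SVP is 11.5 kcal/mol off the one at ωB97M-V/def2-TZVP; the class's median added gives a sum of 26.7 kcal/mol, 3.3 kcal/mol away: outside the allowance. This step belongs to the 34 steps counted.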